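Start with what sits on the reacting atoms in the reaction as drawn: `FC(F)(F)[C:7]#[N+:3][O-:2].C[C:6](C)=[N:8]C(F)(F)F>>C[C:6]1(C)[O:2][N:3]=[C:7](C(F)(F)F)[N:8]1C(F)(F)F`. As drawn, from left to right, this step is a 1,3-dipolar cycloaddition of a nitrile oxide to an imine.

The nitrile oxide `[O-:2][N+:3]#[C:7]C(F)(F)F` has a trifluoromethyl group on C7, and a triple bond joins C7 to N3. N3 carries the formal positive charge and O2, bonded to N3, carries the formal negative charge. The imine `C[C:6](C)=[N:8]C(F)(F)F` has two methyl groups on C6, and a double bond joins C6 to N8. N8 carries another trifluoromethyl group, attached through that group's carbon. The hydrogens of the two molecules all stand on the two methyl groups, none on a reacting atom.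

The reacting ends of the nitrile oxide are C7 and O2, and they meet N8 and C6 of the imine. Two bonds form: C7-N8 joins carbon to nitrogen, and O2-C6 joins oxygen to carbon. C7-N3 drops to a double bond, and N8-C6 drops to a single bond. The product `C[C:6]1(C)[O:2][N:3]=[C:7](C(F)(F)F)[N:8]1C(F)(F)F` is a five-membered ring of C6, O2, N3, C7 and N8, with no formal charge left in the drawing. In it, C6 bears oxygen and nitrogen beside its two methyl groups, and N8 is bonded to three carbons.

No structure was relaxed in a solvent model: each such model acts on the gas-phase geometries as they are; barriers are heights above the separated molecules; the barriers told here are electronic energies, all at B3LYP-D3(BJ)/def2-SVP. In the gas phase this step's barrier is 6.4 kcal/mol; in a conductor-like polarizable continuum model of toluene it is 7.6 kcal/mol, and the shift is +1.2 kcal/mol. With 73 steps of this class counted, the shift of the barrier has +1.1 kcal/mol as its median and +0.4 kcal/mol to +1.7 kcal/mol as the span of eight in ten; this step, itself counted, lies within that span. Turning to a further step of this class, to get the barrier in the conductor-like model of toluene, add 1.1 kcal/mol to the one in the gas phase, plus or minus 0.7 kcal/mol, the span's greatest distance from the median; the margin is as wide as the shift scatters in the class and says nothing of a model's accuracy; more than half of the median shift is margin here (0.7 kcal/mol of 1.1 kcal/mol): the direction carries to a further step, the size much less so. This step's barrier by the rule is 6.4 kcal/mol plus 1.1 kcal/mol, which is 7.5 kcal/mol; the barrier computed in the conductor-like model of toluene is 7.6 kcal/mol, so that 0.1 kcal/mol lies between the two, inside the margin; had nothing been added, 1.2 kcal/mol would lie between the two.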